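How high is the barrier in `C/[N:7]=[N+:6](\C)[N-:8]C(=O)C(F)(F)F.C=CC[CH:1]=[CH2:9]>>C=CC[C@H:1]1[N:7](C)[N:6](C)[N:8](C(=O)C(F)(F)F)[CH2:9]1`, and what does its transition state look like?

The forecaster thought that the trifluoroacetyl group on N8 would spread out the negative charge and make N8 the less nucleophilic end of the three-nitrogen chain. As drawn, from left to right, this step is a 1,3-dipolar cycloaddition of an azimine to an alkene. Let us fix the players before going on: partner A is `C/[N:7]=[N+:6](\C)[N-:8]C(=O)C(F)(F)F`, which bears N6, N7 and N8, and partner B is `C=CC[CH:1]=[CH2:9]`, which bears C1 and C9.

Now read the drawing with me, atom by atom. N6 stands in the middle of the chain with a methyl group and the formal positive charge. N7 carries a methyl group, and N8 carries the trifluoroacetyl group and the formal negative charge. Two bonds form, N7-C1 and N8-C9. N7-N6 drops to a single bond, and so does C1-C9. The allyl chain on C1 stays as drawn. The product, `C=CC[C@@H]1CN(C(=O)C(F)(F)F)N(C)N1C`, holds a five-membered ring of three nitrogens and two carbons.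

Back to the forecast. The forecaster reasoned that N7 would keep a larger share of the dipole's highest occupied orbital and would tend to lead. It reasoned that C9 would offer the larger orbital coefficient, while the allyl chain on C1 would get in the way. It expected these two pulls to oppose each other and N7-C1 to end up slightly shorter than N8-C9. The forecaster reasoned that the stabilised dipole and the unactivated alkene would set the height of the barrier. It reasoned that two sigma bonds in place of a pi bond and a delocalised dipole would make the step clearly exothermic. The forecaster concluded that the transition state would be central.

Let us turn to the calculation and begin with the geometry. The optimised saddle point has N7-C1 at 2.10 Å at the transition state. The forecast of 2.18 Å for N7-C1 is 0.08 Å longer than the calculated value and counts as a hit. At the other end of the dipole, the same structure shows N8-C9 at 2.14 Å. The forecast of 2.27 Å for N8-C9 is 0.13 Å longer than the calculated value and counts as a hit. The finished ring has N7-C1 at 1.46 Å at the product end of the path and N8-C9 at 1.47 Å.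

Lengths are one measure, and bond orders are another. Bond orders are Wiberg bond orders in the IAO basis and charges are IAO charges, at B3LYP-D3(BJ)/def2-SVP. The computed saddle point has N7-C1 with a bond order of 0.40 at the transition state and N8-C9 with a bond order of 0.34. Beside them stand N7-N6 with a bond order of 1.32 and C1-C9 with a bond order of 1.48. So how far along the path are we? N7-C1 has covered 40% of the way to its product bond order, and N8-C9 has covered 35% of the way to its product bond order. On average the two forming bonds stand at 38% of their change in bond order. The blind forecast that the transition state would be central does not hold: this is an early transition state.

Next, look at the electrons moving between the two molecules. In the orbitals of the separate partners, the gap from the HOMO of partner A to the LUMO of partner B at B3LYP-D3(BJ)/def2-SVP, 7.4 eV, is larger than the gap from the HOMO of partner B to the LUMO of partner A at B3LYP-D3(BJ)/def2-SVP, 4.2 eV. At the saddle point, partner A has taken up 0.11 e of charge at the transition state, and partner B has given up 0.11 e of charge at the transition state.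

Now we can talk about energy. What follows is electronic energy at ωB97M-V/def2-TZVP on geometries from B3LYP-D3(BJ)/def2-SVP in the gas phase wherever nothing else is named, with each barrier counted from the complex of the two partners. The whole step comes to a -35.1 kcal/mol reaction energy in electronic energy between the minima at the two ends of the path at ωB97M-V/def2-TZVP//B3LYP-D3(BJ)/def2-SVP in the gas phase. What does bending the two partners cost, and what comes back? The 10.0 kcal/mol of electronic energy to distort partner A, the 8.0 kcal/mol of electronic energy to distort partner B and the electronic interaction energy of -15.4 kcal/mol between them add up to the barrier of 2.6 kcal/mol in electronic energy above the separated molecules at B3LYP-D3(BJ)/def2-SVP in the gas phase. The same saddle point also has a barrier in electronic energy above the complex of the two partners at B3LYP-D3(BJ)/def2-SVP in the gas phase that comes to 12.4 kcal/mol. One caution: in a basis of this size each partner borrows the other's basis functions once the two are close, which lowers the complex and the transition state by a few kcal/mol against the separated molecules (basis-set superposition).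

That leaves the height you asked about. The calculation arrives at a barrier in electronic energy above the complex of the two partners at ωB97M-V/def2-TZVP//B3LYP-D3(BJ)/def2-SVP in the gas phase that comes to 17.4 kcal/mol. The blind forecast of 19.0 kcal/mol for the barrier in electronic energy above the complex of the two partners at ωB97M-V/def2-TZVP//B3LYP-D3(BJ)/def2-SVP in the gas phase lies 1.6 kcal/mol over the calculated value and counts as a hit.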